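I read the drawing: `FC(F)(F)[C:1]([CH:6]=[C:5]=[O:7])=[O:4].FC(F)(F)[C:10]#[CH:2]>>FC(F)(F)[c:1]1[cH:6][c:5](=[O:7])[c:10](C(F)(F)F)[cH:2][o:4]1`. C1 carries a trifluoromethyl group and the carbonyl oxygen O4. C6 bears one hydrogen and links C1 to C5, the central ketene carbon, which is double-bonded to O7. In the alkyne, C10 carries the second trifluoromethyl group and C2 carries a hydrogen. Two bonds must form: O4-C2 and C5-C10. The product holds a six-membered ring. The step drawn here, read from left to right, is a [4+2] cycloaddition of an alpha-oxoketene with an alkyne to a 4H-pyran-4-one.

I write down the forecaster's reasoning now. The forecaster thought C5 would be strongly electrophilic. It reasoned that the electronic match with the alkyne would be poor. The forecaster argued that the trifluoromethyl group on C1 would deactivate the diene. It thought alkynes would be poorer partners than alkenes. The forecaster judged that the barrier should stay accessible because this kind of ketene would be a very reactive diene. The forecaster reasoned that two pi bonds would be traded for two sigma bonds in a conjugated ring. It expected a strongly negative reaction energy.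

I fix my terms: barriers are counted from the separated molecules; unless something else is named they are given in electronic energy, in the gas phase, at ωB97M-V/def2-TZVP//B3LYP-D3(BJ)/def2-SVP. The calculation gives a barrier of 21.3 kcal/mol in electronic energy above the separated molecules at ωB97M-V/def2-TZVP//B3LYP-D3(BJ)/def2-SVP in the gas phase. The blind forecast of 27.0 kcal/mol for the barrier in electronic energy above the separated molecules at ωB97M-V/def2-TZVP//B3LYP-D3(BJ)/def2-SVP in the gas phase came out 5.7 kcal/mol too high.

I stay on this saddle point and change the kind of energy. Zero-point energy brings a barrier of 22.2 kcal/mol in electronic energy with zero-point energy above the separated molecules at ωB97M-V/def2-TZVP//B3LYP-D3(BJ)/def2-SVP in the gas phase. Enthalpy gives a barrier of 21.8 kcal/mol in enthalpy above the separated molecules at ωB97M-V/def2-TZVP//B3LYP-D3(BJ)/def2-SVP in the gas phase. Next comes a barrier of 34.6 kcal/mol in free energy (harmonic, 1 atm) above the separated molecules at ωB97M-V/def2-TZVP//B3LYP-D3(BJ)/def2-SVP in the gas phase.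

In Grimme's treatment, each vibration's entropy lies between that of a harmonic oscillator and that of a free rotor, the softer vibration sitting closer to the rotor, while zero-point energy and enthalpy stay harmonic. That treatment yields a barrier of 35.4 kcal/mol in free energy (low modes after Grimme, 1 atm) above the separated molecules at ωB97M-V/def2-TZVP//B3LYP-D3(BJ)/def2-SVP in the gas phase. A change of standard state brings a barrier of 32.7 kcal/mol in free energy (harmonic, 1 M) above the separated molecules at ωB97M-V/def2-TZVP//B3LYP-D3(BJ)/def2-SVP in the gas phase and a barrier of 33.5 kcal/mol in free energy (low modes after Grimme, 1 M) above the separated molecules at ωB97M-V/def2-TZVP//B3LYP-D3(BJ)/def2-SVP in the gas phase.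

I turn to the level of theory and keep the geometries. With the saddle point and the minima on both sides kept as optimised at B3LYP-D3(BJ)/def2-SVP, the barrier in electronic energy above the separated molecules in the gas phase comes to 13.6 kcal/mol at B3LYP-D3(BJ)/def2-SVP, 18.2 kcal/mol at B3LYP/6-31G(d), 18.0 kcal/mol at M06-2X/6-31G(d) and 21.3 kcal/mol at ωB97M-V/def2-TZVP. I check two of them against the level of the geometry. Going from B3LYP-D3(BJ)/def2-SVP to B3LYP/6-31G(d)//B3LYP-D3(BJ)/def2-SVP, in electronic energy in the gas phase, raises the barrier, counted from the separated molecules, by 4.6 kcal/mol. Going from B3LYP-D3(BJ)/def2-SVP to M06-2X/6-31G(d)//B3LYP-D3(BJ)/def2-SVP, in electronic energy in the gas phase, raises the barrier, counted from the separated molecules, by 4.4 kcal/mol.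

Continuum media come last. Going from the gas phase to a conductor-like polarizable continuum model of toluene at B3LYP-D3(BJ)/def2-SVP, in electronic energy, raises the barrier, counted from the separated molecules, by 1.4 kcal/mol, and going from the gas phase to the SMD (solvation model based on density) continuum model of toluene at B3LYP-D3(BJ)/def2-SVP, in electronic energy, raises the barrier, counted from the separated molecules, by 1.3 kcal/mol. Going from the gas phase to a conductor-like polarizable continuum model of acetonitrile at B3LYP-D3(BJ)/def2-SVP, in electronic energy, raises the barrier, counted from the separated molecules, by 2.6 kcal/mol, and going from the gas phase to the SMD (solvation model based on density) continuum model of acetonitrile at B3LYP-D3(BJ)/def2-SVP, in electronic energy, raises the barrier, counted from the separated molecules, by 2.0 kcal/mol.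

Where does the step lead? The path ends with a -55.5 kcal/mol reaction energy in electronic energy between the minima at the two ends of the path at ωB97M-V/def2-TZVP//B3LYP-D3(BJ)/def2-SVP in the gas phase. I note a -60.3 kcal/mol reaction energy in electronic energy between the minima at the two ends of the path at B3LYP-D3(BJ)/def2-SVP in the gas phase. I also note a -60.0 kcal/mol reaction energy in electronic energy between the separate, relaxed molecules of the two sides at ωB97M-V/def2-TZVP//B3LYP-D3(BJ)/def2-SVP in the gas phase. The blind forecast of -58.0 kcal/mol for the reaction energy in electronic energy between the separate, relaxed molecules of the two sides at ωB97M-V/def2-TZVP//B3LYP-D3(BJ)/def2-SVP in the gas phase came out 2.0 kcal/mol too high, which counts as a hit.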